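Start with the groups on the reacting atoms, and read them off the reaction as drawn: `CC(=O)[N-:6][N+:4](C)=[CH2:8].C[C:2]#[CH:3]>>CC(=O)[N:6]1[N:4](C)[CH2:8][C:2](C)=[CH:3]1`. As drawn, from left to right, this step is a 1,3-dipolar cycloaddition of an azomethine imine to an alkyne.

Take the left-hand molecule, `[CH2:8]=[N+:4](C)[N-:6]C(C)=O`. What does N6 carry? It carries an acetyl group, attached through the carbonyl carbon, and a negative formal charge. N6 is bonded to N4, and N4 bears a methyl group and a positive formal charge. N4 is double-bonded to C8, a methylene end with two hydrogens and no other group. The two formal charges therefore sit on adjacent nitrogens, and the molecule as a whole is neutral.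

Now take its partner, `[CH:3]#[C:2]C`, which is propyne. C2 and C3 are joined by a triple bond. C2 bears a methyl group, and C3 bears a hydrogen, so the two ends of the alkyne differ. Which end meets which atom of the other molecule? As drawn, C8 bonds to C2, the carbon with the methyl group, and N6 bonds to C3, the carbon with the hydrogen.

So two new bonds form: C8-C2 and N6-C3. Does any bond break outright? None does. C8-N4 drops to a single bond, and C2-C3 drops to a double bond.

What is new in the product, `CC(=O)[N:6]1[CH:3]=[C:2](C)[CH2:8][N:4]1C`? It holds a five-membered ring closed through N6, N4, C8, C2 and C3. N6 now bears the acetyl group and no charge, and N4 bears its methyl group and no charge. C8 is a ring methylene, C2 keeps its methyl group, and C3 keeps its hydrogen.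

On geometries from B3LYP-D3(BJ)/def2-SVP throughout: electronic energies in the gas phase, with barriers from the separated molecules. From B3LYP-D3(BJ)/def2-SVP to B3LYP-D3(BJ)/def2-TZVP this step's barrier goes from 8.7 kcal/mol to 11.8 kcal/mol: by +3.1 kcal/mol. Among the 53 steps of its class computed alike the median move is +3.3 kcal/mol; between +2.9 kcal/mol and +4.3 kcal/mol lie eight of ten: this step lies inside that span. What to allow for on a next step of this class computed alike: 1.0 kcal/mol around the barrier at B3LYP-D3(BJ)/def2-SVP with the class's median added, as in eight of ten or more of these steps. For this step the sum is 12.0 kcal/mol and the barrier at B3LYP-D3(BJ)/def2-TZVP 11.8 kcal/mol: 0.2 kcal/mol apart, within the allowance; with nothing added the two barriers lie 3.1 kcal/mol apart; this step is one of the 53 steps counted.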